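`FC(F)(F)[C:9]1=[CH:7]CCCC1.C[C:3](=[O:5])[O:1][OH:2]`

The alkene is part of a six-membered ring. Its carbon C9 carries a trifluoromethyl group and a ring methylene, while its partner C7 carries one hydrogen and a ring methylene. In the peracid, O2 carries H2 and is bound to O1. O1 is bound to C3, which also bears a methyl group and the carbonyl oxygen O5.

The reaction as drawn is `FC(F)(F)[C:9]1=[CH:7]CCCC1.C[C:3](=[O:5])[O:1][OH:2]>>FC(F)(F)[C@@:9]12CCCC[C@@H:7]1[O:2]2.C[C:3]([OH:5])=[O:1]`.

As drawn, from left to right, this step is an epoxidation of an alkene by a peracid (the Prilezhaev reaction).

Which bonds must change? C9-O2 and C7-O2 form, so O2 ends up in a ring with both alkene carbons. H2-O5 forms, while O2-H2 and O2-O1 break. C9-C7 drops to a single bond. At the acid end, O1-C3 rises to a double bond and C3-O5 drops to a single bond.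

How high should the barrier be, judged from the structures alone? The forecaster reasoned that alkyl substitution on a trisubstituted alkene would favour attack on the peracid. It reasoned that the trifluoromethyl group on C9 would draw electron density from the pi bond and more than cancel that benefit. The forecaster expected a barrier somewhat above that of a plain disubstituted alkene with a peracid. Bringing the oxygen over C9 should add a further cost.

How much energy should the step release? The forecaster reasoned that a carbon-carbon pi bond and a weak oxygen-oxygen bond would give way to two carbon-oxygen sigma bonds. It thought that the epoxide ring and the trifluoromethyl group would trim the release. The forecaster expected the step to give off energy on balance.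

What does the saddle point cost? As for the terms of the count, here the level is ωB97M-V/def2-TZVP//B3LYP-D3(BJ)/def2-SVP in the gas phase, energies are told in electronic energy and a barrier is measured from the separated molecules, save where something else is named. The calculation arrives at a barrier of 25.2 kcal/mol in electronic energy above the separated molecules at ωB97M-V/def2-TZVP//B3LYP-D3(BJ)/def2-SVP in the gas phase. The blind forecast of 19.0 kcal/mol for the barrier in electronic energy above the separated molecules at ωB97M-V/def2-TZVP//B3LYP-D3(BJ)/def2-SVP in the gas phase turned out 6.2 kcal/mol too low.

What becomes of that figure in the other kinds of energy? Next comes a barrier of 24.4 kcal/mol in electronic energy with zero-point energy above the separated molecules at ωB97M-V/def2-TZVP//B3LYP-D3(BJ)/def2-SVP in the gas phase. Then there is a barrier of 24.5 kcal/mol in enthalpy above the separated molecules at ωB97M-V/def2-TZVP//B3LYP-D3(BJ)/def2-SVP in the gas phase.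

The free energy of activation is the difference in free energy between the saddle point and the starting molecules, the quantity that enters the rate of a step. The saddle point stands at a barrier of 36.0 kcal/mol in free energy (harmonic, 1 atm) above the separated molecules at ωB97M-V/def2-TZVP//B3LYP-D3(BJ)/def2-SVP in the gas phase. Treating the low modes differently brings a barrier of 37.4 kcal/mol in free energy (low modes after Grimme, 1 atm) above the separated molecules at ωB97M-V/def2-TZVP//B3LYP-D3(BJ)/def2-SVP in the gas phase. The change of standard state completes the set with a barrier of 34.1 kcal/mol in free energy (harmonic, 1 M) above the separated molecules at ωB97M-V/def2-TZVP//B3LYP-D3(BJ)/def2-SVP in the gas phase and a barrier of 35.5 kcal/mol in free energy (low modes after Grimme, 1 M) above the separated molecules at ωB97M-V/def2-TZVP//B3LYP-D3(BJ)/def2-SVP in the gas phase.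

Where does the step lead? The path shows a reaction energy that comes to -52.5 kcal/mol in electronic energy between the minima at the two ends of the path at ωB97M-V/def2-TZVP//B3LYP-D3(BJ)/def2-SVP in the gas phase. The step has a reaction energy that comes to -51.4 kcal/mol in electronic energy between the minima at the two ends of the path at B3LYP-D3(BJ)/def2-SVP in the gas phase. The calculation reaches a reaction energy that comes to -50.5 kcal/mol in electronic energy between the separate, relaxed molecules of the two sides at ωB97M-V/def2-TZVP//B3LYP-D3(BJ)/def2-SVP in the gas phase. The blind forecast of -50.0 kcal/mol for the reaction energy in electronic energy between the separate, relaxed molecules of the two sides at ωB97M-V/def2-TZVP//B3LYP-D3(BJ)/def2-SVP in the gas phase turned out 0.5 kcal/mol too high, which counts as a hit.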